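`F[C:5]1=[CH:9][CH:4]=[CH:6][C@H:1]1[SiH3:3]`

Bonds to make and break: Si3-C5 has to form and Si3-C1 has to break, in `F[C:5]1=[CH:9][CH:4]=[CH:6][C@H:1]1[SiH3:3]>>F[C@:5]1([SiH3:3])[CH:9]=[CH:4][CH:6]=[CH:1]1`. The step drawn here, read from left to right, is a [1,5]-sigmatropic shift of a silyl group around a cyclopentadiene ring.

Reactant: one ring of five carbons, reading round it C1, C5, C9, C4, C6 and back to C1. The ring holds two double bonds, C5-C9 and C4-C6, joined through the single bond C9-C4. C1 is the one saturated ring carbon. It carries the silyl group and one hydrogen, and its ring neighbours are C5 and C6; the drawing gives it a defined configuration. C5 carries the fluorine and has no hydrogen. C9, C4 and C6 carry one hydrogen each.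

Note to self on what stays put: the three hydrogens on silicon stay on silicon, the fluorine stays on C5, the hydrogen on C1 stays on C1, and the ring keeps all five of its carbons. C1 and C5 are direct neighbours, so silicon ends up on the ring atom next to the one it started from, and that atom is the fluorine-bearing carbon.

The two double bonds have to change places as well. C5-C9 drops to a single bond and C4-C6 drops to a single bond, while C1-C6 rises to a double bond and C9-C4 rises to a double bond. New in the product: C5 is the saturated ring carbon, bearing fluorine and silyl on the same atom, and C1 is an alkene carbon that keeps its hydrogen.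

Electronic energies in the gas phase, barriers from the reactant at its lowest located minimum; both levels on geometries from B3LYP-D3(BJ)/def2-SVP. 19.8 kcal/mol at B3LYP-D3(BJ)/def2-SVP, 18.2 kcal/mol at ωB97M-V/def2-TZVP: this step's barrier moves by -1.6 kcal/mol between the two. Eight of ten of the 212 steps of its class computed alike show a move between -2.6 kcal/mol and -1.3 kcal/mol, with a median of -1.7 kcal/mol: this step lies inside that span. The barrier at B3LYP-D3(BJ)/def2-SVP with the class's median added came within 0.9 kcal/mol of the barrier at ωB97M-V/def2-TZVP in eight of ten or more of these steps: allow for as much on a next step of the class. Held against this step: the sum, 18.1 kcal/mol, lies 0.1 kcal/mol from the barrier at ωB97M-V/def2-TZVP, 18.2 kcal/mol: inside the allowance.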